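`[N-:3]=[N+:6]=[O:7].COC(OC)/[CH:2]=[CH:1]/C>>COC(OC)[C@@H:2]1[N:3]=[N:6][O:7][C@H:1]1C`

`[N-:3]=[N+:6]=[O:7].C/[CH:1]=[CH:2]/CC#N>>C[C@@H:1]1[O:7][N:6]=[N:3][C@H:2]1CC#N`

As drawn, from left to right, either reaction is a 1,3-dipolar cycloaddition of nitrous oxide to an alkene.

The single change between the two structures is the group on C2. The dimethoxymethyl member carries a carbon there with two methoxy groups and one hydrogen, and the cyanomethyl member carries a methylene with a cyano group on it. The rest of the drawing is common to both. Nitrous oxide is a chain of three atoms, N3, N6 and O7, with a formal positive charge on the central N6 and a formal negative charge on N3. The alkene in each reaction has a trans double bond, C1-C2, with a methyl group on C1. Two bonds form in each reaction: O7-C1 and N3-C2. No bond breaks outright. C1-C2 drops to a single bond, and O7-N6 drops to a single bond. N3-N6 is drawn double on both sides. The changed group sits directly on C2, an atom that gains a bond, to N3. The carbon of that group takes no new bond, and its methoxy or cyano groups stand one bond out from it. Each product is a five-membered ring of C1, C2, N3, N6 and O7, with the methyl group on C1 and the changed group on C2.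

The two barriers have the same kind of zero: the separated molecules; one set of geometries, from B3LYP-D3(BJ)/def2-SVP, serves both levels; no lower barrier is named where the two lie within 1.0 kcal/mol; the numbers compared are electronic energies in the gas phase.

At B3LYP/def2-SVP, the dimethoxymethyl member has a barrier of 27.9 kcal/mol and the cyanomethyl member one of 29.3 kcal/mol; the gap is 1.4 kcal/mol, and the lower barrier is the dimethoxymethyl member's.

At B3LYP-D3(BJ)/def2-SVP the barrier is 22.0 kcal/mol for the dimethoxymethyl member and 23.8 kcal/mol for the cyanomethyl member: the two lie 1.8 kcal/mol apart, and the dimethoxymethyl member has the lower barrier.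

The dimethoxymethyl member's barrier moves by -5.9 kcal/mol from B3LYP/def2-SVP to B3LYP-D3(BJ)/def2-SVP, the cyanomethyl member's by -5.5 kcal/mol; with its sign, as the cyanomethyl member's barrier less the dimethoxymethyl member's, the gap reads +1.4 kcal/mol and then +1.8 kcal/mol: a move of 0.4 kcal/mol.

Taking the counted pairs of the class together, 214 pairs of 201 reactions, the same change of level moves a barrier by 5.6 kcal/mol in the median and a pair's gap by 0.4 kcal/mol, sizes without sign; eight of ten gaps move by 0.8 kcal/mol or less; counted over the 111 pairs whose gap is called at B3LYP/def2-SVP: the same order at B3LYP-D3(BJ)/def2-SVP in 100, the other order in none, too close to call in 11; this pair is among those counted.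

As for a further pair of this class, the gap at B3LYP/def2-SVP carries over to B3LYP-D3(BJ)/def2-SVP as it is, within 0.8 kcal/mol in eight cases of ten; against a gap's 0.4 kcal/mol, a barrier's own median move is 5.6 kcal/mol: twice as much or more; these numbers leave aside how near either level comes to the truth.

The gap of this pair moves by 0.4 kcal/mol, which lies within the 0.8 kcal/mol that covers eight cases of ten; and the order stands: the lower barrier is the dimethoxymethyl member's at B3LYP/def2-SVP and at B3LYP-D3(BJ)/def2-SVP.

How often such an estimate holds was counted on some computed cases of the class; for further cases it may hold less often.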